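The first thought goes to the drawing of this step: `C/[N:3]=[C:9](\C)[C:5](C)=[C:4](N)N>>C[N:3]1[C:4](N)(N)[C:5](C)=[C:9]1C`. The forecaster thought of a ring closure, with the imine nitrogen reaching for the far end of the chain.

Which bonds change as drawn? N3 carries a methyl group and stands doubly bonded to C9. C9 carries a methyl group and is joined to C5. C5 also carries a methyl group and stands doubly bonded to C4, which bears two amino groups. In the closed molecule N3 is bonded to both C4 and C9, and the ring holds the four atoms N3, C4, C5 and C9. One bond forms and none breaks: C4-N3 forms, C9-C5 rises to a double bond, and C4-C5 and C9-N3 drop to single bonds.

How high should the climb be? The forecaster judged a four-electron closure of this kind to be costly by nature. It reasoned that the chain would give up a conjugated system fed by the two amino groups on C4. That loss was expected to come as C4 turned tetrahedral. The forecaster also expected the amino groups to make C4 a poor target for the nitrogen lone pair, so that no easy polar route would open. The forecaster concluded that the barrier should lie above those of ordinary pericyclic steps.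

What should the saddle point look like? The forecaster expected the closed ring to lie uphill of the open chain. It reasoned that the saddle point should therefore resemble the closed ring. The forecaster pictured the ring as already shaped there, with the end atoms twisted in a conrotatory sense. It expected the forming C4-N3 bond to be short for a closure of this kind. The forecaster concluded that the transition state would be late.

How high is the climb, then? Energies are given in electronic energy at ωB97M-V/def2-TZVP//B3LYP-D3(BJ)/def2-SVP in the gas phase, unless something else is named, and a barrier is counted from the minimum at the reactant end of the path. In the calculation, the barrier in electronic energy above the minimum at the reactant end of the path in the gas phase, always with the saddle point and the minima on both sides as optimised at B3LYP-D3(BJ)/def2-SVP, comes to 37.4 kcal/mol at B3LYP-D3(BJ)/def2-SVP, 38.4 kcal/mol at M06-2X/def2-TZVP and 36.4 kcal/mol at ωB97M-V/def2-TZVP. The blind forecast of 42.0 kcal/mol for the barrier in electronic energy above the minimum at the reactant end of the path at ωB97M-V/def2-TZVP//B3LYP-D3(BJ)/def2-SVP in the gas phase came out 5.6 kcal/mol too high.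

What does the closure cost from one end to the other? The calculation arrives at a reaction energy in electronic energy between the minima at the two ends of the path at ωB97M-V/def2-TZVP//B3LYP-D3(BJ)/def2-SVP in the gas phase that comes to 20.9 kcal/mol. Between those two ends, the path runs in one stage.

How long is the new bond on its way to closing? The optimised structures have a C4-N3 distance of 1.57 Å at the product end of the path and a C4-N3 distance of 2.12 Å at the transition state. The forecast of 2.05 Å for C4-N3 came out 0.07 Å too short, which counts as a hit.

Next come the charges and the bonds. The bond orders are of Wiberg's kind, in the IAO basis and the charges are IAO charges, at B3LYP-D3(BJ)/def2-SVP. The carbon of the new bond has C4 with a charge of 0.27 e at the reactant end of the path and C4 with a charge of 0.34 e at the transition state. Its nitrogen partner has N3 with a charge of -0.35 e at the reactant end of the path and N3 with a charge of -0.42 e at the transition state.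

How far have the four changing bonds come? For the new bond the calculation has C4-N3 with a bond order of 0.36, and C4-N3 has covered 39% of the way to its product bond order. The other three appear as C4-C5 with a bond order of 1.04, C9-C5 with a bond order of 1.51 and C9-N3 with a bond order of 1.33. The blind forecast that the transition state would be late does not hold: the saddle point is early.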